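Which bonds change in the step `CCOc1ccc(/[N:1]=[CH:4]/[C:8](C)=[N+:2]=[N-:9])cc1>>CCOc1ccc(-[n:1]2[cH:4][c:8](C)[n:2][n:9]2)cc1`, and what barrier does the calculation give for it?

The step drawn here, read from left to right, is a ring closure of an alpha-diazoimine to a 1,2,3-triazole.

One bond has to be made, N1-N9, and no bond is drawn as breaking. N1-C4 and N2-C8 drop to single bonds and C4-C8 rises to a double bond. N2-N9 is the outer bond of the diazo group in the reactant, and it also stands inside the new ring of the product.

The reactant is one open-chain molecule, so the step joins two ends of the same chain. At one end lies N1, the imine nitrogen. It carries a benzene ring with an ethoxy group in the para position, and it is double-bonded to C4. C4 is the imine carbon and carries one hydrogen. Its other neighbour is C8, which carries a methyl group and the diazo group. In that group N2 is attached to C8 and has a formal positive charge. N9 stands at the free end and has a formal negative charge.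

The product is an isomer of the reactant and holds a new five-membered ring. Its members, in order around the ring, are N1, N9, N2, C8 and C4. N1 now bears the ethoxyphenyl group and N9 as well as C4. C4 still bears its hydrogen and C8 its methyl group. The product has no formal charges.

On geometries from B3LYP-D3(BJ)/def2-SVP throughout: electronic energies in the gas phase, with barriers from the minimum at the reactant end of the path.

-2.2 kcal/mol: by so much this step's barrier moves from M06-2X/def2-TZVP, 11.0 kcal/mol, to ωB97M-V/def2-TZVP, 8.8 kcal/mol.

In its class, 31 steps computed alike, the same change comes to -2.2 kcal/mol in the median and to between -2.3 kcal/mol and -2.2 kcal/mol in eight of ten: this step lies at the upper edge of that span.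

For a next step of this class computed alike: add the class's median to the barrier at M06-2X/def2-TZVP and allow for 0.1 kcal/mol: in eight of ten or more of these steps the sum lay that near the barrier at ωB97M-V/def2-TZVP.

For this step too the sum came within the allowance: 8.8 kcal/mol, 0.0 kcal/mol from its barrier at ωB97M-V/def2-TZVP; without the median added the miss is 2.2 kcal/mol; this step is itself among the 31 steps counted.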